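Let us put `O=[C:2]1[CH:1]=[C:3](C(F)(F)F)[C@@H:5]1Cl` on the board and look at what sits where. The ring has four atoms. C2 carries the carbonyl oxygen, and next to it stands C1, which bears one hydrogen and a double bond to C3. C3 carries the trifluoromethyl group. C5 carries a chlorine and a hydrogen, and it is joined to C3 on one side and to C2 on the other.

Now we draw the change: `O=[C:2]1[CH:1]=[C:3](C(F)(F)F)[C@@H:5]1Cl>>O=[C:2]=[CH:1]/[C:3](C(F)(F)F)=[CH:5]/Cl`. C2-C5 breaks, and the ring is gone. C2-C1 rises to a double bond, and the chain now ends in a ketene. C3-C5 rises to a double bond as well, and C1-C3 drops to a single bond. Both paths share that list of bonds. Where, then, is the fork? It lies in the new alkene. With chlorine and hydrogen on C5, the double bond to C3 can come out in two forms. One path ends at the Z-alkene, `O=C=C/C(=C/Cl)C(F)(F)F`, and the other at the E-alkene, `O=C=C/C(=C\Cl)C(F)(F)F`.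

What would we expect from the structures alone? The forecaster reasoned that this would be a conrotatory ring opening, and that the two paths would differ only in the sense of rotation at C5. It reasoned that the Z-alkene would come from chlorine turning outward, and that the E-alkene would come from chlorine turning inward. An inward-turning lone pair on chlorine should meet the breaking bond in a filled-filled interaction. The forecaster argued that outward rotation would let that lone pair mix favourably with the empty part of the developing pi system. Chlorine turning inward should also press against C1 and the carbonyl end, while an inward hydrogen would cost almost nothing. The forecaster expected that the Z-alkene path would have the lower barrier, and that the gap between the two barriers would be clear.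

For the energies, barriers are counted from the reactant at its lowest located minimum; unless something else is named they are given in electronic energy, in the gas phase, at ωB97M-V/def2-TZVP//B3LYP-D3(BJ)/def2-SVP. As to the ordering of the two paths, the blind forecast that the Z-alkene path would have the lower barrier holds: the barrier in electronic energy above the reactant at its lowest located minimum at ωB97M-V/def2-TZVP//B3LYP-D3(BJ)/def2-SVP in the gas phase on the E-alkene path, 34.4 kcal/mol, is higher than that on the Z-alkene path, 25.8 kcal/mol. The blind forecast of 6.0 kcal/mol for the gap by which the Z-alkene path would lie below the other, both barriers taken in electronic energy above the reactant at its lowest located minimum at ωB97M-V/def2-TZVP//B3LYP-D3(BJ)/def2-SVP in the gas phase, came out 2.6 kcal/mol too small. For the board, then, the Z-alkene path is favoured over the E-alkene path, of the paths computed, and the barrier in electronic energy above the reactant at its lowest located minimum at ωB97M-V/def2-TZVP//B3LYP-D3(BJ)/def2-SVP in the gas phase of the Z-alkene path lies 8.6 kcal/mol below that of the E-alkene path.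

Now we turn to the two transition states and the bond that breaks. In what follows, by bond order is meant the Wiberg bond order in the IAO basis, at B3LYP-D3(BJ)/def2-SVP. Looking at the distance first, C2-C5 at the E-alkene transition state, 2.14 Å, is longer than that bond at the Z-alkene transition state, 2.10 Å. Looking at the bond order, the share of its change in bond order that C2-C5 has made at the E-alkene transition state, 59%, and that at the Z-alkene transition state, 57%, are about the same. The transition state is central in both paths.

What about the two sides of each reaction, once the molecules have relaxed? The reaction energy in electronic energy between the separate, relaxed molecules of the two sides at ωB97M-V/def2-TZVP//B3LYP-D3(BJ)/def2-SVP in the gas phase on the E-alkene path, -7.1 kcal/mol, is lower than that on the Z-alkene path, -2.0 kcal/mol. Last on the board are the barriers at the level of the geometries: the barrier in electronic energy above the reactant at its lowest located minimum at B3LYP-D3(BJ)/def2-SVP in the gas phase on the E-alkene path, 31.4 kcal/mol, is higher than that on the Z-alkene path, 22.2 kcal/mol.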